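The question is how high the barrier of the step `CC[N+:8](=[CH2:1])[O-:2].c1ccc(C[C:7]#[CH:6])nc1>>CC[N:8]1[CH2:1][CH:6]=[C:7](Cc2ccccn2)[O:2]1` lies and what its transition state looks like. The forecaster reasoned that the pyridylmethyl group would activate the triple bond only weakly. The step drawn here, read from left to right, is a 1,3-dipolar cycloaddition of a nitrone to an alkyne. Partner A is `[CH2:1]=[N+:8]([O-:2])CC`, which bears C1, O2 and N8, and partner B is `[CH:6]#[C:7]Cc1ccccn1`, which bears C6 and C7.

In partner A, C1 is the methylene end, joined to N8, and O2 is bound to the same nitrogen, which also bears the ethyl group. N8 carries a formal positive charge and O2 a formal negative charge. In partner B, C6 is the terminal carbon of the triple bond and carries the one alkyne hydrogen, while C7 is the internal carbon. C7 bears the methylene group that links it to the pyridine ring. Two bonds form, C1-C6 and O2-C7, while C1-N8 drops to a single bond and C6-C7 drops to a double bond. The product holds C1, C6, C7, O2 and N8 in a five-membered ring.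

The forecaster assumed partner A would not be strongly electron-deficient. That pairing should give only a modest frontier-orbital match. The forecaster inferred its barrier above the loosely bound complex from that match. The forecaster judged that C1-C6 would join the better matched and more polarizable termini. It expected C1-C6 to be the shorter of the two forming bonds at the transition state, and it expected O2-C7 to stay longer. The forecaster reasoned that two new sigma bonds in a five-membered ring would make the step strongly exothermic. The forecaster concluded that the transition state should be early, with both forming bonds still long.

The answer starts from the shape of the path. In the calculation, the path runs in one stage. The optimised saddle point has C1-C6 at 2.13 Å at the transition state. The forecast of 2.20 Å for C1-C6 is 0.07 Å longer than the calculated value and counts as a hit. The carbon-oxygen bond comes in with O2-C7 at 2.22 Å. The forecast of 2.40 Å for O2-C7 is 0.18 Å longer than the calculated value. The ring then closes with C1-C6 at 1.50 Å at the product end of the path and O2-C7 at 1.37 Å.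

The next matter is how far the bonding has moved at the saddle point. For this, bond orders are Wiberg bond orders in the IAO basis and charges are IAO charges, at B3LYP-D3(BJ)/def2-SVP. The two bonds that form have a C1-C6 bond order of 0.38 at the transition state and an O2-C7 bond order of 0.27. Partner A keeps a C1-N8 bond order of 1.39 and an N8-O2 bond order of 1.22, and partner B keeps a C6-C7 bond order of 2.49. C1-C6 stands at 37% of its change in bond order, and O2-C7 stands at 26% of its change in bond order. On average the two forming bonds stand at 32% of their change in bond order. The blind forecast that the transition state would be early holds: the transition state is early.

Between the partners the charge stands as a net charge of 0.01 e on partner A at the transition state and a net charge of -0.01 e on partner B at the transition state. Across the two partners, the gap from the HOMO of partner B to the LUMO of partner A at B3LYP-D3(BJ)/def2-SVP, 6.3 eV, is larger than the gap from the HOMO of partner A to the LUMO of partner B at B3LYP-D3(BJ)/def2-SVP, 5.2 eV.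

The energies come last. For these, here the level is ωB97M-V/def2-TZVP//B3LYP-D3(BJ)/def2-SVP in the gas phase, energies are told in electronic energy and a barrier is measured from the complex of the two partners, save where something else is named. Each partner pays for its change of shape, and the electronic distortion energy of partner A at B3LYP-D3(BJ)/def2-SVP in the gas phase, 12.0 kcal/mol, and that of partner B, 11.4 kcal/mol, are about the same. The 12.0 kcal/mol of electronic energy to distort partner A, the 11.4 kcal/mol of electronic energy to distort partner B and the electronic interaction energy of -16.4 kcal/mol between them add up to the barrier of 7.0 kcal/mol in electronic energy above the separated molecules at B3LYP-D3(BJ)/def2-SVP in the gas phase. Over the whole step the calculation gives a -44.7 kcal/mol reaction energy between the minima at the two ends of the path, in electronic energy at ωB97M-V/def2-TZVP//B3LYP-D3(BJ)/def2-SVP in the gas phase. The height asked for in the question is a barrier that comes to 19.0 kcal/mol above the complex of the two partners, in electronic energy at ωB97M-V/def2-TZVP//B3LYP-D3(BJ)/def2-SVP in the gas phase. The blind forecast of 16.0 kcal/mol for the barrier in electronic energy above the complex of the two partners at ωB97M-V/def2-TZVP//B3LYP-D3(BJ)/def2-SVP in the gas phase lies 3.0 kcal/mol under the calculated value.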